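`[Au+:1]<-1(<-[C:3](#[C:2]1C)c1cn(c(nc1[NH2:4])=O)[C@H]1S[C@H](CO)OC1)<-[P:5](c1ccccc1)(c1ccccc1)c1ccccc1>>[Au:1]([C:3]1c2cn(c(nc2[NH2+:4][C:2]=1C)=O)[C@@H]1CO[C@@H](CO)S1)<-[P:5](c1ccccc1)(c1ccccc1)c1ccccc1`

Start at the hydroxymethyl group, on the carbon between sulfur and oxygen in the saturated ring. Follow the sulfur to the next ring carbon, which holds the nitrogen of a pyrimidinone. Walk on past the carbonyl carbon and the second ring nitrogen and you meet the carbon bearing the amino nitrogen N4. Its neighbour bears the alkyne, C3 bonded to the ring and C2 bonded to a methyl group. Both alkyne carbons lend electrons to Au1, which holds them side-on. What else sits on the metal? In the starting complex Au1 holds triphenylphosphine. The whole carries a single positive charge overall, and the counterion was left out. Both geometries and energies were taken from OrbMol v2, a neural network potential. Which atoms move? By the drawing, C2-N4 forms while Au1-C2 breaks. What happens here is the closure of a five-membered ring by a neighbouring heteroatom on a gold-bound alkyne.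

The drawing leaves the distances open. How far must N4 travel to reach C2? At the top of the barrier C2-N4 is 2.23 Å, in the final form 1.53 Å. Does the gold let go of C2? Au1-C2 moves from 2.30 Å through 2.91 Å at the top of the barrier to 3.16 Å. And what of its hold on C3? Au1-C3 is 2.26 Å in the starting form, 2.10 Å at the top of the barrier and 2.06 Å in the final form. What becomes of the alkyne itself? C3-C2 is 1.23 Å in the starting form, 1.27 Å at the top of the barrier and 1.33 Å in the final form, and the angle Au1-C3-C2 is 76° in the starting form, 118° at the top of the barrier and 136° in the final form. Does the phosphorus feel any of this? At the top of the barrier Au1-P5 is 2.30 Å; it is 2.31 Å in the starting form and 2.31 Å in the final form. The angle P5-Au1-C3 is 163° both at the top of the barrier and in the final form.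

Now the energies. OrbMol v2 was fitted to ωB97M-V/def2-TZVPD; a small network taught at this level on like steps corrected the electronic energies. Zero-point energy is left out of the electronic energies. Barriers are counted from the starting minimum, as gas-phase electronic energy. The step has to cross a 21.3 kcal/mol barrier. The barrier is that of one starting conformer. The second minimum sits 3.8 kcal/mol above the first, and from there the final form faces an activation barrier of 17.5 kcal/mol for the way back. Just this step of the cycle was calculated.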